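The bonds to make and break are read straight off `C/[N:9]=[CH:3]/[CH:8]=O>>[H]/[C-:3]=[N+:9](\C)[CH:8]=O`: C8-N9 is the one to make, C8-C3 the one to break. In this step a carbon-nitrogen bond forms and a carbon-carbon bond breaks; the steps of its class, steps that start from one molecule, taken from two public data sets and computed anew, all share this pattern of bonds between the same elements. Of a structure only the changing bonds, and which of them have an atom in common, decide on membership; 10 non-hydrogen atoms is the largest member's size. The reactant is a small imine. N9 carries a methyl group and is joined to C3 by a double bond as drawn. C3 carries one hydrogen and, through a single bond, C8. C8 is an aldehyde carbon, bearing one hydrogen and a double-bonded oxygen. The reactant has no ring and no formal charges. The piece that changes its point of attachment is the whole aldehyde group, which leaves C3 and lands on N9. C3 and N9 are neighbours, so the group has to cross just one bond. At the saddle point the reacting atoms C3, N9 and C8 form a ring of three atoms. New in the product is the C8-N9 bond, which gives N9 three carbon neighbours and a formal positive charge. C3 now bears one hydrogen as its sole substituent and a formal negative charge. The two charges stand on neighbouring atoms, and the molecule as a whole is neutral. Electronic energies in the gas phase, barriers from the minimum at the reactant end of the path; both levels on geometries from B3LYP-D3(BJ)/def2-SVP. -0.1 kcal/mol: by so much this step's barrier moves from B3LYP/def2-SVP, 56.1 kcal/mol, to B3LYP-D3(BJ)/def2-SVP, 56.0 kcal/mol. Of its class 297 steps are computed alike: for them that move has a median of -0.3 kcal/mol, and eight of ten lie between -1.0 kcal/mol and +0.4 kcal/mol: this step lies inside that span. The class's median move is small, -0.3 kcal/mol, so it is the allowance that counts; what carries over to a next step computed alike is the barrier at B3LYP/def2-SVP plus the class's median, with an allowance of 0.7 kcal/mol, as an estimate of the barrier at B3LYP-D3(BJ)/def2-SVP: the sum lay that near in eight of ten or more of the steps counted. Left as it stands, this step's 56.1 kcal/mol at B3LYP/def2-SVP lies 0.1 kcal/mol from its barrier at B3LYP-D3(BJ)/def2-SVP; the class's median added gives a sum of 55.8 kcal/mol, 0.2 kcal/mol away: within the allowance; on this step the median added makes the miss larger, not smaller. This step is itself among the 297 steps counted.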